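Which bonds change when these two molecules react, and what does each reacting atom carry at the end?

Take the step as drawn, `[CH:1]#[N+:4][S-:7].C[C:6](C)=[CH:2]c1ccccc1>>C[C:6]1(C)[CH:1]=[N:4][S:7][C@@H:2]1c1ccccc1`, and start with the groups on the reacting atoms.

The step drawn here, read from left to right, is a 1,3-dipolar cycloaddition of a nitrile sulfide to an alkene.

The three-atom molecule is `[CH:1]#[N+:4][S-:7]`. Its unbranched chain runs through C1, N4 and S7. C1 is the carbon end: it bears one hydrogen and is joined to N4 by a triple bond. N4 stands in the middle, bears no hydrogen and no other group, and carries the formal positive charge. S7 is the terminal atom, joined to N4 alone, and it carries the formal negative charge.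

The alkene is `C[C:6](C)=[CH:2]c1ccccc1`. Its double bond joins C6 and C2. C6 bears two methyl groups and no hydrogen. C2 bears one hydrogen and a phenyl ring, which is attached directly to the double bond. The methyl groups and the phenyl ring take part in none of the bond changes.

Now pair the ends of the two molecules. The carbon end of the chain is joined to the dimethyl end of the alkene: the new bond C1-C6 forms. The sulfur end is joined to the phenyl end: the new bond S7-C2 forms. Two bonds form, and none breaks. C1-N4, a triple bond as drawn, is a double bond in the product, and C6-C2 drops to a single bond.

The product, `C[C:6]1(C)[CH:1]=[N:4][S:7][C@@H:2]1c1ccccc1`, holds a new ring of five atoms, with nitrogen and sulfur side by side. In it, C6 bears two methyl groups and has four carbon neighbours, C2 bears hydrogen, phenyl and sulfur and is drawn as a stereocentre, C1 bears its hydrogen, and N4 and S7 carry no formal charge.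

Counted from the separated molecules; in this class two molecules meet at the saddle point; all at B3LYP-D3(BJ)/def2-SVP in the gas phase, the geometries and harmonic frequencies too.

Vibrations keep half a quantum each even at absolute zero: the zero-point energy; its change on the way to the saddle point goes into the barrier.

The barrier goes from 6.1 kcal/mol in electronic energy to 7.1 kcal/mol with zero-point energy: by +1.0 kcal/mol.

In the 491 reactions counted for this class the median correction is +1.0 kcal/mol, four in five from +0.7 kcal/mol to +1.3 kcal/mol.

A margin of 0.3 kcal/mol around the electronic barrier plus 1.0 kcal/mol took in at least four in five of these reactions: keep it for a further reaction.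

Here: 7.1 kcal/mol by the sum, 7.1 kcal/mol by the calculation: 0.0 kcal/mol apart, inside the margin.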